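Before any energy, what do the drawings themselves settle? The hydrogen member is drawn as `[CH2:8]=[CH:3][CH:2]=[CH2:7].CN(C)C(=O)C[CH:4]=[O:5]>>CN(C)C(=O)C[C@@H:4]1[CH2:8][CH:3]=[CH:2][CH2:7][O:5]1`, and the bromo member as `Br/[CH:8]=[CH:3]/[CH:2]=[CH2:7].CN(C)C(=O)C[CH:4]=[O:5]>>CN(C)C(=O)C[C@H:4]1[C@H:8](Br)[CH:3]=[CH:2][CH2:7][O:5]1`. In both, the aldehyde carbon C4 carries a methylene arm that ends in a dimethylamide group, and O5 is its carbonyl oxygen. Two bonds form, C8-C4 and C7-O5, and a ring of six atoms closes. Between them, C8-C3 and C2-C7 each drop to a single bond, C3-C2 rises to a double bond and C4-O5 drops to a single bond. The two ends of the diene are C8 and C7. C7 is a methylene end in both members. C8 is where the members differ: it bears only hydrogens in one and a bromine atom in the other. The change sits directly on an atom that takes on a new bond.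

What would one expect from that position alone? The forecaster reasoned that a bromine on C8 would draw electrons out of the diene and weaken its interaction with the carbonyl. It thought that the size of the bromine would also hinder C4 on its approach to C8. The forecaster concluded that both effects would push the same way and that the hydrogen member would have the lower barrier; it also guessed a size for the gap.

What follows is electronic energy at ωB97M-V/def2-TZVP on geometries from B3LYP-D3(BJ)/def2-SVP in the gas phase, with each barrier counted from the separated molecules, wherever nothing else is named. On the order of the two barriers, the blind forecast that the hydrogen member would have the lower barrier does not hold: the barrier in electronic energy above the separated molecules at ωB97M-V/def2-TZVP//B3LYP-D3(BJ)/def2-SVP in the gas phase for the hydrogen member, 23.7 kcal/mol, is higher than that for the bromo member, 22.2 kcal/mol. As for the size of the gap, the blind forecast of 2.0 kcal/mol for the gap by which the hydrogen member would lie below the other, both barriers taken in electronic energy above the separated molecules at ωB97M-V/def2-TZVP//B3LYP-D3(BJ)/def2-SVP in the gas phase, came out 3.5 kcal/mol too large.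

What does the bromine do to the barrier, stated from one member to the other? In the calculation, the barrier in electronic energy above the separated molecules at ωB97M-V/def2-TZVP//B3LYP-D3(BJ)/def2-SVP in the gas phase of the bromo member lies 1.5 kcal/mol below that of the hydrogen member.

A barrier is one number, and it leaves open what happens at the reacting atoms. By bond order is meant the Wiberg bond order in the IAO basis, by charge the IAO charge, at B3LYP-D3(BJ)/def2-SVP. Has the bromine on C8 altered how far C8-C4 has come at the transition state, and what of C7-O5 at the other end of the diene? The two members are about the same in the share of its change in bond order that C8-C4 has made, the share of its change in bond order that C7-O5 has made, the charge on C7, the charge on C4 and the charge on O5, all at the transition state.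

Where does the transition state lie on the path? The transition state is central in both members.

The atom that carries the change has yet to be examined. In the optimised structures, the charge on C8 at the transition state of the hydrogen member, -0.30 e, is more negative than that at the transition state of the bromo member, -0.22 e.

What has to be known next is where the step ends. For the two ends of the step, the calculation finds that the reaction energy in electronic energy between the separate, relaxed molecules of the two sides at ωB97M-V/def2-TZVP//B3LYP-D3(BJ)/def2-SVP in the gas phase for the hydrogen member, -28.3 kcal/mol, and that for the bromo member, -28.9 kcal/mol, are about the same.

A sceptic asks one thing more: what do the barriers look like at the level used for the geometries? The barrier in electronic energy above the separated molecules at B3LYP-D3(BJ)/def2-SVP in the gas phase for the hydrogen member, 17.2 kcal/mol, is higher than that for the bromo member, 15.6 kcal/mol.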